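The forecaster's first thought on seeing `c12ccccc2CCC[N:6](CCC[CH2:9][Br:8])[C@H]1c1ccccc1>>[Br-:8].c1ccc2[C@H](c3ccccc3)[N+:6]3(CCCc2c1)CCC[CH2:9]3` was that charge would have to separate, since a neutral amine and a neutral alkyl bromide should give an ammonium ion and a bromide ion. The step is a displacement of bromide by an amine of the same chain, which closes a ring. In the reactant, N6 carries a four-carbon chain whose terminal carbon C9 bears Br8. Two bonds change: C9-N6 forms and Br8-C9 breaks. The product side shows a new five-membered ring around a quaternary nitrogen, plus a bromide ion.

The forecaster reasoned that this separation of charge would make the step cost energy. It expected several things to ease that cost. The tether should hold the nitrogen lone pair close to C9, and the forecaster judged that closing this ring would be favorable. Bromide should leave well from an unbranched primary carbon. Against this, the short tether should prevent a straight line of attack. The forecaster also expected the neighboring carbon with its phenyl and fused aryl groups to get in the way of the nitrogen. It thought the polarizable aryl groups and the alkyl groups on nitrogen should help spread the positive charge. The forecaster judged that these effects would balance at one definite barrier.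

For the geometry, the forecaster reasoned that the need to separate charge should push the transition state late. It expected Br8-C9 to be greatly stretched there. It also expected C9-N6 to be fairly short there but clearly longer than in the product.

The origin of the energies and geometries is the neural network potential OrbMol v2. For the energies, barriers count from the starting minimum, as gas-phase free energy (298 K, 1 atm, Grimme's treatment of low modes), if nothing else is said. The calculation arrives at a barrier that comes to 27.8 kcal/mol. The blind guess of 24.0 kcal/mol for the barrier came out 3.8 kcal/mol too low. The computed step also carries a 2.6 kcal/mol reaction energy between the path's two minima, where the products stay together as an ion pair. A single initial conformer stands behind the barrier.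

Next comes the saddle point itself, and the two bonds that change there. For these two bonds, Wiberg bond orders stem from GFN2-xTB. The computed structure shows a bond order of 0.34 for C9-N6 at the saddle and a bond order of 0.55 for Br8-C9. By these bond orders, the saddle lies earlier than the forecaster expected.

Now the lengths, with the breaking bond taken up here. The reactant has Br8-C9 of length 1.95 Å at the start of the path, and the saddle point has Br8-C9 measuring 2.49 Å in the transition state. The forecast of 2.60 Å for Br8-C9 turned out 0.11 Å too long. Turning to the forming bond, the product has C9-N6 measuring 1.52 Å at the path's product end, and the saddle point has C9-N6 of length 2.01 Å in the transition state. The guess of 2.00 Å for C9-N6 ended up 0.01 Å too short. The potential approximates ωB97M-V/def2-TZVPD. The reaction energy is uphill only because nothing solvates the ions in the gas phase: in a polar solvent such a ring closure runs downhill, to the ammonium salt.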